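A: The structures came first: `N[C:5](N)([OH:9])[CH2:8][O:2]O>>N[C:5](N)([O:2]O)[CH2:8][OH:9]`. The forecaster reasoned that this was a double migration across the carbon-carbon bond.

B: Read the drawing for me. Which atom carries what?

A: C5 carries two amino groups and the hydroxyl oxygen O9, and it is joined to the methylene carbon C8. C8 carries the hydroperoxy group through O2. On the right of the arrow, O2 stands on C5 and O9 stands on C8. C5-O9 breaks and C8-O2 breaks; C5-O2 forms and C8-O9 forms.

B: Did the forecaster take that for one event or for several?

A: It reasoned that all four changes would happen in one concerted event, with both oxygens bridging C5 and C8 at once. The forecaster judged such an exchange of two groups between neighbouring carbons electronically disfavoured. It argued that both old bonds would have to be substantially broken before the new ones were substantially formed. It expected little compensating bonding at the midpoint.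

B: Do the substituents help?

A: Only modestly, in the forecaster's view. It reasoned that the two amino groups on C5 could donate into a developing electron deficiency as O9 departed. It concluded that this would advance the departure of O9 from C5. The forecaster assumed that O2 would be a poor donor. The forecaster inferred its barrier from a forbidden four-centre exchange with only weak donor help.

B: What did that mean for the bond lengths?

A: The forecaster expected the breaking C5-O9 bond to be stretched and the forming C8-O9 bond to be slightly longer still. It thought that the advanced departure of O9 would produce that ordering.

B: Where on the path would that put the saddle point?

A: The forecaster reasoned that the two halves of the exchange would stay coupled. It judged the swap close to thermoneutral, and it expected a central transition state.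

B: How high does the climb go in the calculation?

A: What follows is electronic energy at M06-2X/def2-TZVP on geometries from B3LYP-D3(BJ)/def2-SVP in the gas phase wherever nothing else is named, with each barrier counted from the minimum at the reactant end of the path. Keeping the structures of the saddle point and of the minima on both sides as B3LYP-D3(BJ)/def2-SVP gave them, the barrier in electronic energy above the minimum at the reactant end of the path in the gas phase is 57.3 kcal/mol at B3LYP-D3(BJ)/def2-SVP, 60.3 kcal/mol at ωB97M-V/def2-TZVP and 63.9 kcal/mol at M06-2X/def2-TZVP. The blind forecast of 56.0 kcal/mol for the barrier in electronic energy above the minimum at the reactant end of the path at M06-2X/def2-TZVP//B3LYP-D3(BJ)/def2-SVP in the gas phase lies 7.9 kcal/mol under the calculated value.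

B: What lies between the two ends of the path?

A: The path has a single stage. The step carries a -1.8 kcal/mol reaction energy in electronic energy between the minima at the two ends of the path at M06-2X/def2-TZVP//B3LYP-D3(BJ)/def2-SVP in the gas phase.

B: Take C5-O9.

A: The calculation has C5-O9 measuring 1.43 Å at the reactant end of the path and then C5-O9 measuring 2.18 Å at the transition state. The forecast of 1.95 Å for C5-O9 is 0.23 Å shorter than the calculated value.

B: Now C8-O9.

A: The optimised structures show C8-O9 measuring 1.40 Å at the product end of the path and C8-O9 measuring 1.87 Å at the transition state. The forecast of 2.05 Å for C8-O9 is 0.18 Å longer than the calculated value. C8-O9 at the transition state, 1.87 Å, is shorter than C5-O9, 2.18 Å.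

B: And the other pair of bonds?

A: For the bond from C8 to the peroxy oxygen, the path has C8-O2 measuring 1.41 Å at the reactant end of the path and C8-O2 measuring 1.87 Å at the transition state. Its counterpart on C5 has C5-O2 measuring 2.39 Å and C5-O2 measuring 1.47 Å at the product end of the path.

B: What do the two oxygens carry along the way?

A: Charges are IAO charges and bond orders are Wiberg bond orders in the IAO basis, at B3LYP-D3(BJ)/def2-SVP. The migrating hydroxyl oxygen carries a charge of -0.57 e on O9 at the reactant end of the path and a charge of -0.74 e on O9 at the transition state. The peroxy oxygen carries a charge of -0.22 e on O2 at the reactant end of the path and a charge of -0.43 e on O2 at the transition state.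

B: What are the bond orders at the saddle point?

A: The bond order of C8-O2 at the transition state, 0.44, is larger than that of C5-O9, 0.16, and the bond order of C8-O9 at the transition state, 0.45, is larger than that of C5-O2, 0.06.

B: How far has each bond come?

A: Of the pair that break, C5-O9 has made 86% of its change in bond order at the transition state, and C8-O2 has made 56% of its change in bond order. Of the pair that form, C8-O9 has made 43% of its change in bond order, and C5-O2 has made 3% of its change in bond order. The four forming and breaking bonds have made 47% of their change in bond order on average.

B: Where on the path does that leave the saddle point?

A: The blind forecast that the transition state would be central holds: the saddle point is central.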